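Let me begin with what the forecaster could see. It had the structures, the bonds that change, the level and the medium. It had no number of the calculation: no energy and no length. You are in the same position for a moment, so look at the step as drawn: `c1c(ccc(NC(c2c(=O)n(c3CCCCc3[c:5]2[O-:7])Cc2occc2)=O)c1)-c1sc2c(n1)ccc(C)c2.[CH3:6][Cl:8]>>n1(c(=O)c(C(=O)Nc2ccc(cc2)-c2nc3ccc(C)cc3s2)[c:5](c2CCCCc12)[O:7][CH3:6])Cc1ccco1.[Cl-:8]`.

In kind, the step is a halide displacement at carbon by an aryloxide.

Now read the labels. O7 is the negatively charged oxygen on the ring carbon C5. C6 is the methyl carbon, bonded to Cl8. Two bonds change as drawn: O7-C6 forms and C6-Cl8 breaks. On the right, O7 carries the methyl group and chloride stands alone. The rest of the substrate is drawn the same on both sides.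

What did the forecaster make of this? It pictured O7 attacking C6 from the back with chloride leaving. The forecaster judged the nucleophile to be weak. It reasoned that the charge on O7 would be spread into the two neighbouring carbonyl groups. The forecaster argued that such a stabilised anion would place the transition state clearly above the separate molecules. Bringing two molecules together should then bring a further cost in free energy. The forecaster concluded that these two costs would fix its figure for the barrier.

And the bonds at the saddle point? The forecaster reasoned that the stabilised anion would make the step much less exothermic than for a simple alkoxide, so the transition state should come fairly late. It expected C6-Cl8 to be considerably stretched. It expected O7-C6 to be well beyond a finished bond but substantially engaged.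

Now for the calculation.

The energies and geometries are those of OrbMol v2, a neural network potential.

The zero is the separate molecules, with gas-phase free energy (low modes treated after Grimme, at 298 K and 1 atm), unless noted.

What separates the two sides of the equation? You get a reaction energy of 22.3 kcal/mol, between the isolated, relaxed molecules of the two sides. And how high is the saddle point? For the step as drawn, the computation gives a barrier of 33.4 kcal/mol. The blind guess of 23.0 kcal/mol for the barrier lies 10.4 kcal/mol under the calculated value. The path was traced from one initial conformer.

Let us look inside the transition state. GFN2-xTB provided both the charges and the Wiberg bond orders.

Which way has charge gone between the two reactants? The substrate has given up charge at the saddle point, and the chloromethane has taken up charge at the saddle point. At the oxygen, the bond to the ring carries a C5-O7 bond order of 1.21 at the saddle.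

What about the new bond? It comes with an O7-C6 bond order of 0.51 and O7-C6 measuring 1.85 Å at the transition state. The guess of 1.93 Å for O7-C6 is 0.08 Å longer than the calculated value. Set beside that, you have O7-C6 at 1.45 Å in the path's last minimum.

And the bond that breaks? You begin with C6-Cl8 measuring 1.80 Å in the path's first minimum. Opposite it stand a C6-Cl8 bond order of 0.35 in the transition state and C6-Cl8 measuring 2.42 Å in the transition structure. The forecast of 2.20 Å for C6-Cl8 is 0.22 Å shorter than the calculated value. The potential aims to copy ωB97M-V in def2-TZVPD.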